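Read the groups off the drawing, `COC(=O)[C:8]#[N+:5][S-:1].CS[CH:7]=[CH2:2]>>COC(=O)[C:8]1=[N:5][S:1][CH2:2][C@@H:7]1SC`: you find a methyl ester group on C8 and a methylthio group on C7, while C2 is a terminal carbon with two hydrogens. The step drawn here, read from left to right, is a 1,3-dipolar cycloaddition of a nitrile sulfide to an alkene. What are the two molecules on the left? One is `COC(=O)[C:8]#[N+:5][S-:1]`, in which C8 is triply bonded to N5 and N5 is bonded to S1; N5 carries a positive formal charge and S1 a negative one. The other is `[CH2:2]=[CH:7]SC`, a neutral alkene in which C7 and C2 are joined by a double bond. Which bonds are new on the right? C8-C7 forms, and S1-C2 forms. And what is gone? No bond breaks as drawn: C7-C2 drops to a single bond, and C8-N5, triple on the left, is double on the right. The product, `COC(=O)[C:8]1=[N:5][S:1][CH2:2][C@@H:7]1SC`, is one neutral molecule, and you can count a five-membered ring in it: C8, N5, S1, C2 and C7. Both formal charges are gone. What has become of C7 and C2? C7 is now a stereocentre, drawn with one defined configuration, and C2 is a methylene group.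

Reaction energies are differences between the separate, relaxed molecules of the two sides; one set of geometries, optimised at B3LYP-D3(BJ)/def2-SVP, serves both levels; the energies are electronic, in the gas phase. For this step the calculation gives a reaction energy of -53.5 kcal/mol at M06-2X/def2-TZVP and of -58.7 kcal/mol at ωB97M-V/def2-TZVP; the shift is -5.2 kcal/mol. In this class, with 792 steps counted, the median shift is -6.0 kcal/mol and eight of ten fall between -6.6 kcal/mol and -5.3 kcal/mol; this step, one of those counted, lies over that span. As to a further step of the class, take 6.0 kcal/mol off the value at M06-2X/def2-TZVP, and the result estimates that step's reaction energy at ωB97M-V/def2-TZVP, allowing 0.7 kcal/mol, that span's farthest reach from its median; it is the shift's spread that the margin measures: how near either level comes to the true value is another matter. Worked on this step, -53.5 kcal/mol less 6.0 kcal/mol makes -59.5 kcal/mol; at ωB97M-V/def2-TZVP the calculation gives -58.7 kcal/mol, a gap of 0.8 kcal/mol, outside the margin.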